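`NC(=[C:6]=[NH2+:5])[N:3]([O-:2])[NH:9]O`

Four atoms make up the ring in which the bonds change at the saddle point: N9, N3, the carbon that carries the amino group, and C6. That carbon has no label of its own; it sits between N3 and C6 in the drawn reactant.

The reactant is `NC(=[C:6]=[NH2+:5])[N:3]([O-:2])[NH:9]O`. N3 carries the oxide O2 and is bonded to N9, which holds a hydroxyl group. C6 is the middle atom of a cumulated unit and is double-bonded to the cationic N5. The product is `N/C(=[C:6](/[NH:9]O)[NH2:5])[N:3]=[O:2]`. Reading one drawing against the other: N9-N3 breaks and N9-C6 forms, so the hydroxyamino group moves from nitrogen to carbon across one atom. C6-N5 drops to a single bond, which leaves N5 as a plain amino group. N3-O2 rises to a double bond, giving a nitroso group on the central carbon. The formal charges on N5 and O2 are both gone in the product.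

The saddle point and the minima on both sides were optimised at B3LYP-D3(BJ)/def2-SVP; the other levels are single points on those structures. Convention for my energies: what follows is electronic energy at B3LYP-D3(BJ)/def2-SVP in the gas phase wherever nothing else is named, with each barrier counted from the minimum at the reactant end of the path.

Questions to keep in mind. How high is the climb for this shift? What does the dispersion term do to it? How many kilocalories does the number move on going to another level?

Shifts come before the absolute values. On the dispersion question, at B3LYP-D3(BJ)/def2-SVP, in electronic energy, the D3(BJ) dispersion term moves the barrier, counted from the minimum at the reactant end of the path, by 0.0 kcal/mol, which counts as about the same. Next level in line: going from B3LYP-D3(BJ)/def2-SVP to ωB97M-V/def2-TZVP//B3LYP-D3(BJ)/def2-SVP, in electronic energy in the gas phase, lowers the barrier, counted from the minimum at the reactant end of the path, by 2.1 kcal/mol.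

Now the barriers themselves: with the saddle point and the minima on both sides kept as optimised at B3LYP-D3(BJ)/def2-SVP, the barrier in electronic energy above the minimum at the reactant end of the path in the gas phase comes to 26.6 kcal/mol at B3LYP-D3(BJ)/def2-SVP, 26.6 kcal/mol at B3LYP/def2-SVP and 24.5 kcal/mol at ωB97M-V/def2-TZVP.

Reaction energies, same order of levels. The geometry's own level yields a -47.6 kcal/mol reaction energy in electronic energy between the minima at the two ends of the path at B3LYP-D3(BJ)/def2-SVP in the gas phase. With the dispersion term left off there is a -47.5 kcal/mol reaction energy in electronic energy between the minima at the two ends of the path at B3LYP/def2-SVP//B3LYP-D3(BJ)/def2-SVP in the gas phase. The third entry for my notes is a -45.3 kcal/mol reaction energy in electronic energy between the minima at the two ends of the path at ωB97M-V/def2-TZVP//B3LYP-D3(BJ)/def2-SVP in the gas phase.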